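Which groups sit at the reacting atoms of `C=[C:8]1C[CH:7]1[C:3](N)=[O:6]>>C=[C:8]1C[CH:7]=[C:3](N)[O:6]1`? On the left a carboxamide group stands on C7, a ring carbon of a methylenecyclopropane, and an exocyclic methylene stands on C8, the ring neighbour of C7. A carbon-oxygen bond forms, a carbon-carbon bond breaks, a carbon-carbon single bond becomes a double bond and a carbon-oxygen double bond becomes a single bond: this step and the other members of its class, steps that start from one molecule, taken from two public data sets and computed anew, share this pattern of bonds. Of a structure only the changing bonds, and which of them have an atom in common, decide on membership; 10 non-hydrogen atoms is the largest member's size.

What does the reactant hold in its ring? Three carbons: C7, C8 and a methylene carbon bonded to both. C7 carries one hydrogen and, outside the ring, C3. C3 is the carbonyl carbon of the amide: it bears an amino group and a double bond to O6. C8 carries no hydrogen, and its double bond runs to the terminal methylene outside the ring.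

Which bonds change? C8-O6 forms. C8-C7 breaks, which opens the three-membered ring. C3-C7 rises to a double bond, and C3-O6 drops to a single bond. At the saddle point C8, C7, C3 and O6 form a ring of four atoms.

What is new in the product? It has a five-membered ring with O6 as its one oxygen. In that ring O6 bears C3 and C8, C8 bears O6 where C7 stood, and C7 and C3 share a double bond, with the amino group on C3 and the hydrogen on C7.

In this class one molecule passes through the saddle point; level, geometries and harmonic frequencies: B3LYP-D3(BJ)/def2-SVP; an ideal gas, 298.15 K, 1 atm; barriers count from the minimum at the reactant end of the path. From electronic to Gibbs free energy a barrier adds three changes: zero-point energy, thermal enthalpy, and entropy times minus the temperature. This step's barrier: 55.6 kcal/mol in electronic energy, 54.0 kcal/mol in free energy; the correction is -1.6 kcal/mol. 244 steps counted for the class: a median correction of -1.8 kcal/mol, four in five between -3.2 kcal/mol and -0.4 kcal/mol; this step's correction lies inside that range. With 1.8 kcal/mol taken off, the electronic barrier met the barrier in free energy within 1.4 kcal/mol in at least four of five counted steps; the same serves for a further step of the class. Tried on this step: 55.6 kcal/mol with 1.8 kcal/mol taken off comes to 53.8 kcal/mol; the calculation gives 54.0 kcal/mol: 0.2 kcal/mol off, inside the margin.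

How often such an estimate holds was counted on some computed cases of the class; for further cases it may hold less often.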